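`C1C[N+:9]([O-:7])=[CH:5]C1.C/[CH:2]=[CH:8]/[N+](=O)[O-]>>C[C@H:2]1[O:7][N:9]2CCC[C@H:5]2[C@@H:8]1[N+](=O)[O-]`

`C1C[N+:9]([O-:7])=[CH:5]C1.C/[CH:8]=[CH:2]/C>>C[C@@H:8]1[C@H:5]2CCC[N:9]2[O:7][C@H:2]1C`

The two reactions drawn here belong to one class: read from left to right, each is a 1,3-dipolar cycloaddition of a nitrone to an alkene.

Same in both: the nitrone is a five-membered ring of N9, C5 and three methylene carbons. N9 is double-bonded to C5 and carries O7, with the positive formal charge on N9 and the negative one on O7. Also the same: the partner is an alkene drawn trans, with a methyl group on C2. In both the nitro member and the methyl member, two bonds form: C5-C8 and O7-C2. No bond breaks outright as drawn. C5-N9 drops to a single bond, and C8-C2 drops to a single bond. The formal charges on N9 and O7 are gone in the drawn products.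

The one group that changes is the one on C8: a nitro group in the nitro member, a methyl group in the methyl member. C8 is an end of the new bond C5-C8, so the changed group stands directly on an atom that gains a bond.

Each product is a bicycle. A new five-membered ring of O7, N9, C5, C8 and C2 shares C5-N9 with the original ring. C2, C5 and C8 are stereocentres in both products. The nitro member's product keeps its nitro group on C8, and the methyl member's product has methyl groups on C8 and C2.

No lower barrier is named where the two lie within 1.0 kcal/mol; the energies at both levels rest on the geometries optimised at B3LYP-D3(BJ)/def2-SVP; either member's barrier starts from the separated molecules; electronic energy and the gas phase apply to every barrier here. Where a member can go endo or exo, its exo transition state is the one taken; the endo paths are not compared here.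

At M06-2X/def2-TZVP the calculation gives 5.0 kcal/mol for the nitro member and 17.1 kcal/mol for the methyl member; the gap is 12.1 kcal/mol, and the lower barrier is the nitro member's.

At ωB97M-V/def2-TZVP one finds a barrier of 4.4 kcal/mol for the nitro member and of 15.9 kcal/mol for the methyl member; between the two lies a gap of 11.5 kcal/mol, the nitro member being the lower.

The nitro member's barrier moves by -0.6 kcal/mol from M06-2X/def2-TZVP to ωB97M-V/def2-TZVP, the methyl member's by -1.2 kcal/mol: the gap (the methyl member's barrier less the nitro member's) goes from +12.1 kcal/mol to +11.5 kcal/mol and so moves by 0.6 kcal/mol.

Over 268 counted pairs, made of 330 reactions of this class, by size, the median move is 0.7 kcal/mol for a barrier and 0.2 kcal/mol for a gap, and eight gaps of ten move by 0.5 kcal/mol or less; among the 170 pairs with a called gap at M06-2X/def2-TZVP the order is the same at ωB97M-V/def2-TZVP for 159, the other way round for none and too close to call for 11; this pair is one of those counted.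

Turning to a further pair of the class, the gap at ωB97M-V/def2-TZVP is usually found within 0.5 kcal/mol of the gap at M06-2X/def2-TZVP; a single barrier is another matter: its median move, 0.7 kcal/mol, is at least twice the gap's, 0.2 kcal/mol; these numbers leave aside how near either level comes to the truth.

Worked on this pair: a move of 0.6 kcal/mol, beyond the allowance of 0.5 kcal/mol; the nitro member has the lower barrier at M06-2X/def2-TZVP and at ωB97M-V/def2-TZVP alike: the order holds.

How often such an estimate holds was counted on some computed cases of the class; for further cases it may hold less often.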